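`O=[C:6]([N:2]=[N+:8]=[N-:9])[c:5]1ccoc1`

Three bonds have to be made or broken outright, C5-N2, C5-C6 and N2-N8, and the drawn reaction puts them on one line: `O=[C:6]([N:2]=[N+:8]=[N-:9])[c:5]1ccoc1>>[N:9]#[N:8].O=[C:6]=[N:2][c:5]1ccoc1`. As drawn, from left to right, this step is a Curtius rearrangement.

As a synthetic chemist, I start with what is in the flask on the left of the arrow. The starting material, `[N-:9]=[N+:8]=[N:2][C:6](=O)[c:5]1ccoc1`, is an acyl azide built on a furan. That furan is a five-membered ring of four carbons and one oxygen, and the carbonyl azide group is its only substituent. The group is attached to the ring at C5 through the carbonyl carbon C6. So C6 has three neighbours: C5, its carbonyl oxygen and N2. N2 is the inner nitrogen of the azide chain, with a single bond to C6 and a double bond to N8. N8 carries the formal plus charge, the end nitrogen N9 carries the formal minus charge, and N8-N9 is drawn as a double bond.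

On the right of the arrow stand two molecules. One is dinitrogen, `[N:9]#[N:8]`, made of N8 and N9. The other is the isocyanate `O=[C:6]=[N:2][c:5]1ccoc1`, which keeps C5, C6, N2 and the carbonyl oxygen.

Now the bookkeeping. N2-N8 breaks, so the N8 and N9 pair comes away as its own molecule, and N8-N9 rises to a triple bond. C5-C6 breaks and C5-N2 forms, so the ring now hangs on nitrogen and C6 is off the ring. C6-N2 rises to a double bond. C6 ends up with two neighbours, N2 and the oxygen, each joined to it by a double bond. The ring bonds stay as drawn.

Around the reacting atoms, the drawing shows this. C5 is a ring carbon with two ring carbons beside it, each bearing one hydrogen. One of those neighbours is bonded to the ring oxygen, which places that oxygen two bonds from C5. The other neighbour is joined to the remaining ring carbon.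

A bond's progress is the share made of its change in Wiberg bond order from end to end of the path; the energies, electronic, in the gas phase, at B3LYP-D3(BJ)/def2-SVP, count from the minimum at the reactant end of the path. 40.7 kcal/mol is the barrier, -43.7 kcal/mol the reaction energy. The saddle point in numbers: C5-N2 2.10 Å (bond order 0.19), C5-C6 1.53 Å (bond order 0.84) and N2-N8 1.81 Å (bond order 0.47). There the three forming and breaking bonds have come 35% of their way on the mean; in its class, 165 steps computed alike, the median is 35% and eight of ten lie between 33% and 36%: this step lies at that median. Halved at the median of their reaction energies, -47.7 kcal/mol, these steps show a median of 35% at the saddle points of the more downhill half and of 35% in the other half: within a point of each other: in this class the two halves do not part; this step is of the less downhill half. Beside two other classes computed alike, from the most downhill on, each with its median reaction energy and the median of how far the bonds have come at its saddle points: this step's class, 165 steps: -47.7 kcal/mol, 35%; a 1,3-dipolar cycloaddition of an azide to an alkene, 434 steps: -21.0 kcal/mol, 35%; a [2+2] cycloreversion of a beta-lactam to an alkene and an isocyanate, 34 steps: +13.8 kcal/mol, 66%. A next step of this step's class has 2 points to allow for around the class's median: eight of ten or more of its steps keep within that. B3LYP-D3(BJ)/def2-SVP puts this step's barrier too high: on the same geometries ωB97M-V/def2-TZVP gives 31.3 kcal/mol. For steps of this kind ωB97M-V/def2-TZVP puts the reaction energy about 8 kcal/mol lower than B3LYP-D3(BJ)/def2-SVP does, which would make it about -52 kcal/mol for this step. At ωB97M-V/def2-TZVP the median reaction energy for this step's class would be about -56 kcal/mol in place of -47.7 kcal/mol.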